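The bonds at stake in `C[S:2]CC1CCC1.COC(=O)[CH2:8][Br:7]>>COC(=O)[CH2:8][S@@+:2](C)CC1CCC1.[Br-:7]` are S2-C8 and C8-Br7: S2-C8 forms, and C8-Br7 breaks. As drawn, from left to right, this step is a bimolecular alkylation of a sulfide by an alkyl halide to a sulfonium salt.

The sulfide carries a methyl group and a methylene group that leads on to a four-membered carbon ring. In the other molecule, C8 stands between the ester group and Br7. On the right-hand side, S2 bears three carbon groups and a positive formal charge, and Br7 is a bromide ion with a negative charge.

Which number does "the barrier" name for this step, and how far does that number move when the kind of energy or the level of theory is changed? A convention comes first: energies are given in electronic energy at ωB97M-V/def2-TZVP//B3LYP-D3(BJ)/ma-def2-SVP (with p functions on hydrogen) in a conductor-like polarizable continuum model of acetonitrile, unless something else is named, and a barrier is counted from the separated molecules; the geometries were optimised in that medium too. On that footing the step faces a barrier of 14.5 kcal/mol in electronic energy above the separated molecules at ωB97M-V/def2-TZVP//B3LYP-D3(BJ)/ma-def2-SVP (with p functions on hydrogen) in a conductor-like polarizable continuum model of acetonitrile.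

What does the vibration of the nuclei add? Zero-point energy is the energy of vibration that a molecule retains even in its lowest vibrational state. With this term the step has a barrier of 15.1 kcal/mol in electronic energy with zero-point energy above the separated molecules at ωB97M-V/def2-TZVP//B3LYP-D3(BJ)/ma-def2-SVP (with p functions on hydrogen) in a conductor-like polarizable continuum model of acetonitrile. At the level of the geometries, going from electronic energy to electronic energy with zero-point energy at B3LYP-D3(BJ)/ma-def2-SVP (with p functions on hydrogen) in a conductor-like polarizable continuum model of acetonitrile moves the barrier, counted from the separated molecules, by 0.6 kcal/mol, which counts as about the same.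

And the enthalpy? The calculation arrives at a barrier of 15.3 kcal/mol in enthalpy above the separated molecules at ωB97M-V/def2-TZVP//B3LYP-D3(BJ)/ma-def2-SVP (with p functions on hydrogen) in a conductor-like polarizable continuum model of acetonitrile. The matching comparison runs like this: going from electronic energy to enthalpy at B3LYP-D3(BJ)/ma-def2-SVP (with p functions on hydrogen) in a conductor-like polarizable continuum model of acetonitrile moves the barrier, counted from the separated molecules, by 0.8 kcal/mol, which counts as about the same.

Where does free energy place the same saddle point? The harmonic treatment gives a barrier of 26.6 kcal/mol in free energy (harmonic, 1 atm) above the separated molecules at ωB97M-V/def2-TZVP//B3LYP-D3(BJ)/ma-def2-SVP (with p functions on hydrogen) in a conductor-like polarizable continuum model of acetonitrile. Beside it stands the shift for this kind: going from electronic energy to free energy (harmonic, 1 atm) at B3LYP-D3(BJ)/ma-def2-SVP (with p functions on hydrogen) in a conductor-like polarizable continuum model of acetonitrile raises the barrier, counted from the separated molecules, by 12.1 kcal/mol.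

How do the low modes enter? Their separate treatment gives a barrier of 28.0 kcal/mol in free energy (low modes after Grimme, 1 atm) above the separated molecules at ωB97M-V/def2-TZVP//B3LYP-D3(BJ)/ma-def2-SVP (with p functions on hydrogen) in a conductor-like polarizable continuum model of acetonitrile.

What does the standard state do? The change of state brings a barrier of 24.7 kcal/mol in free energy (harmonic, 1 M) above the separated molecules at ωB97M-V/def2-TZVP//B3LYP-D3(BJ)/ma-def2-SVP (with p functions on hydrogen) in a conductor-like polarizable continuum model of acetonitrile. The same change, made on the separate treatment of the low modes, brings a barrier of 26.1 kcal/mol in free energy (low modes after Grimme, 1 M) above the separated molecules at ωB97M-V/def2-TZVP//B3LYP-D3(BJ)/ma-def2-SVP (with p functions on hydrogen) in a conductor-like polarizable continuum model of acetonitrile.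

Does the level of theory move the number as well? With the geometries held in place, the barrier in electronic energy above the separated molecules in a conductor-like polarizable continuum model of acetonitrile, always with the saddle point and the minima on both sides as optimised at B3LYP-D3(BJ)/ma-def2-SVP (with p functions on hydrogen), comes to 6.3 kcal/mol at B3LYP-D3(BJ)/ma-def2-SVP (with p functions on hydrogen), 6.3 kcal/mol at B3LYP-D3(BJ)/def2-TZVP, 13.7 kcal/mol at M06-2X/def2-TZVP and 14.5 kcal/mol at ωB97M-V/def2-TZVP.

Where does the step lead, once S2-C8 stands and the bromide ion is free? The step has a reaction energy of -7.5 kcal/mol in electronic energy between the minima at the two ends of the path at B3LYP-D3(BJ)/ma-def2-SVP (with p functions on hydrogen) in a conductor-like polarizable continuum model of acetonitrile. It also has a reaction energy of -7.3 kcal/mol in electronic energy between the minima at the two ends of the path at ωB97M-V/def2-TZVP//B3LYP-D3(BJ)/ma-def2-SVP (with p functions on hydrogen) in a conductor-like polarizable continuum model of acetonitrile.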